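`Fc1cc(F)cc([C:1]#[N+:2][CH2-:8])c1.CN(C)C(=O)[C:6]#[N:9]`

A phenyl ring with fluorine at both meta positions sits on C1, and the carbonyl carbon of a dimethylamide group sits on C6, in the reaction as drawn: `Fc1cc(F)cc([C:1]#[N+:2][CH2-:8])c1.CN(C)C(=O)[C:6]#[N:9]>>CN(C)C(=O)[C:6]1=[N:9][CH2:8][N:2]=[C:1]1c1cc(F)cc(F)c1`

As drawn, from left to right, this step is a 1,3-dipolar cycloaddition of a nitrile ylide to a cyano group.

What does each molecule on the left bring? The first, `[CH2-:8][N+:2]#[C:1]c1cc(F)cc(F)c1`, is the nitrile ylide. Its reacting atoms form the chain C1, N2, C8, with a positive formal charge on N2 and a negative formal charge on C8, the methylene end, which carries two hydrogens. The second, `CN(C)C(=O)[C:6]#[N:9]`, is the cyano partner. Its C6 is triple-bonded to N9, and N9 is the bare end of that group, with no substituent.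

Which bonds are new on the right? Two bonds form. C1-C6 joins the ring-bearing carbon of the ylide to the cyano carbon. C8-N9 joins the methylene end to the cyano nitrogen.

Which bonds are gone? No bond is lost outright, and each change on this side is one of multiplicity. C6-N9 drops from a triple to a double bond. The carbon-nitrogen triple bond of the ylide is drawn as a double bond on the right, and both formal charges are gone.

What stands on the right? One uncharged molecule, `CN(C)C(=O)C1=NCN=C1c1cc(F)cc(F)c1`, stands there alone. It holds a five-membered ring of three carbons and two nitrogens, with a methylene group between the two nitrogens. The fluorinated phenyl ring and the dimethylamide group stand on neighbouring ring carbons.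

The class is one in which two molecules become one; the level is B3LYP-D3(BJ)/def2-SVP in the gas phase, for geometries and harmonic frequencies too; both reaction energies are taken between the separate, relaxed molecules of the two sides, the reactant side's energy being taken off the product side's.

This step has an electronic reaction energy of -64.8 kcal/mol; with zero-point energy it stands at -59.6 kcal/mol: a correction of +5.2 kcal/mol.

Zero-point energy is what vibrations hold even at absolute zero, and the correction is its change from the reactant side to the product side; one molecule made from two has more vibrations than the two had together.

Over 30,156 computed steps of every class in which two molecules become one (up to 28 non-hydrogen atoms), the corrections have +4.5 kcal/mol as their median, and four in five of them lie from +3.4 kcal/mol to +5.6 kcal/mol; for a similar step of a class not counted here the rule by the count of molecules says: add 4.5 kcal/mol to its electronic reaction energy; margin 1.1 kcal/mol. That count is mostly of cycloadditions, though, and a whole class of any kind can lie outside its margin.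

+5.3 kcal/mol is the median correction of 54 counted steps of this one class; four in five of them lie from +5.0 kcal/mol to +5.9 kcal/mol; the step told here stands inside that range.

The class's own rule puts the reaction energy with zero-point energy of a further step of the class at its electronic reaction energy plus 5.3 kcal/mol, margin 0.6 kcal/mol (how far that range reaches from its median: at least four in five of the counted steps stay within that margin); what the margin covers is the correction's spread, not the error of a reaction energy.

Worked on this step, the rule by the count of molecules gives -60.3 kcal/mol; the calculation has -59.6 kcal/mol; the two lie 0.7 kcal/mol apart, inside the count's margin of 1.1 kcal/mol.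

By the class's median, -64.8 kcal/mol plus 5.3 kcal/mol, the estimate for this step is -59.5 kcal/mol: a gap of 0.1 kcal/mol to the computed -59.6 kcal/mol, inside the class's margin of 0.6 kcal/mol; on this step the class's rule is the closer of the two.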